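The diene `Cl[C:2]1=[CH:4][CH:8]=[CH:7]CC1` is a six-membered carbocycle in which the four atoms C2, C4, C8 and C7 carry the two conjugated double bonds, held s-cis by the ring. One terminus, C2, bears the chlorine atom and one of the two ring methylene groups; the opposite terminus, C7, bears a hydrogen and the second methylene group. The partner `O=C[CH:9]=[CH2:3]` is an alkene with an unsubstituted methylene end, C3, and an inner carbon, C9, to which the aldehyde group is attached. In the product `O=C[C@H:9]1[C@H:7]2CC[C@:2](Cl)([CH:4]=[CH:8]2)[CH2:3]1` the chlorinated carbon C2 is joined to C3, and C7 is joined to the aldehyde-bearing C9. Two bonds form: C2-C3 is a new bond and C7-C9 is a new bond. Within the diene, C2-C4 drops to a single bond and C8-C7 drops to a single bond, while C4-C8 rises to a double bond. In the alkene, C3-C9 drops to a single bond. C2 and C7 become the bridgeheads of a bicyclic skeleton in which the two methylene groups make up one bridge, C4 and C8 another, C3 and C9 the third. At the saddle point the reacting atoms form a ring of six atoms, and the approach located is the exo one.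

The drawn structures tell which bonds change; they are silent on the energy. How high is the saddle point above the two separate reactants? What does that height come to when the energy is evaluated again at other levels, while the structures of the saddle point and of the minima on both sides are kept as optimised? A convention has to be fixed here: the level is B3LYP-D3(BJ)/def2-SVP in the gas phase and the energies are given in electronic energy, unless something else is named; a barrier is counted from the separated molecules.

Evaluated at the geometry's own level, the cycloaddition has an 11.1 kcal/mol barrier in electronic energy above the separated molecules at B3LYP-D3(BJ)/def2-SVP in the gas phase. A single-point evaluation then yields a 22.2 kcal/mol barrier in electronic energy above the separated molecules at B3LYP/6-31G(d)//B3LYP-D3(BJ)/def2-SVP in the gas phase. The next level in the series gives an 11.1 kcal/mol barrier in electronic energy above the separated molecules at B3LYP-D3(BJ)/6-31G(d)//B3LYP-D3(BJ)/def2-SVP in the gas phase. The fourth value is a 14.5 kcal/mol barrier in electronic energy above the separated molecules at M06-2X/6-31G(d)//B3LYP-D3(BJ)/def2-SVP in the gas phase. The series of barriers closes with a 19.1 kcal/mol barrier in electronic energy above the separated molecules at ωB97M-V/def2-TZVP//B3LYP-D3(BJ)/def2-SVP in the gas phase.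

How much energy is set free once both new bonds are closed? At the geometry's own level the answer is a -35.3 kcal/mol reaction energy in electronic energy between the separate, relaxed molecules of the two sides at B3LYP-D3(BJ)/def2-SVP in the gas phase. The single points come next, beginning with a -25.3 kcal/mol reaction energy in electronic energy between the separate, relaxed molecules of the two sides at B3LYP/6-31G(d)//B3LYP-D3(BJ)/def2-SVP in the gas phase. Then comes a -35.1 kcal/mol reaction energy in electronic energy between the separate, relaxed molecules of the two sides at B3LYP-D3(BJ)/6-31G(d)//B3LYP-D3(BJ)/def2-SVP in the gas phase. The two remaining levels give a -41.4 kcal/mol reaction energy in electronic energy between the separate, relaxed molecules of the two sides at M06-2X/6-31G(d)//B3LYP-D3(BJ)/def2-SVP in the gas phase and a -37.9 kcal/mol reaction energy in electronic energy between the separate, relaxed molecules of the two sides at ωB97M-V/def2-TZVP//B3LYP-D3(BJ)/def2-SVP in the gas phase.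

There remain the shifts of the barrier, taken in the same order of levels. Set against B3LYP-D3(BJ)/def2-SVP, B3LYP/6-31G(d)//B3LYP-D3(BJ)/def2-SVP raises the barrier, counted from the separated molecules, by 11.0 kcal/mol, both in electronic energy in the gas phase. Set against B3LYP-D3(BJ)/def2-SVP, B3LYP-D3(BJ)/6-31G(d)//B3LYP-D3(BJ)/def2-SVP moves the barrier, counted from the separated molecules, by 0.0 kcal/mol, which counts as about the same, both in electronic energy in the gas phase. Set against B3LYP-D3(BJ)/def2-SVP, M06-2X/6-31G(d)//B3LYP-D3(BJ)/def2-SVP raises the barrier, counted from the separated molecules, by 3.3 kcal/mol, both in electronic energy in the gas phase. Set against B3LYP-D3(BJ)/def2-SVP, ωB97M-V/def2-TZVP//B3LYP-D3(BJ)/def2-SVP raises the barrier, counted from the separated molecules, by 7.9 kcal/mol, both in electronic energy in the gas phase.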